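In the reaction as drawn, `C1COC([C:9]2=[CH:5][C@H:3]([SiH3:2])[CH:8]=[CH:7]2)O1>>C1COC([C:9]2=[CH:7][C@@H:8]([SiH3:2])[CH:3]=[CH:5]2)O1`, the silyl group Si2 sits on C3, the one saturated carbon of a five-membered carbon ring. On one side C3 has the neighbour C5, doubly bonded to C9, and C9 bears a further five-membered ring with two oxygen atoms, joined through the carbon that lies between them. On the other side C3 has the neighbour C8, doubly bonded to C7. On the right of the arrow the silyl group stands on C8, and C9 still bears the oxygen ring. As drawn, from left to right, this step is a [1,5]-sigmatropic shift of a silyl group around a cyclopentadiene ring. Si2-C3 breaks and Si2-C8 forms. C3-C5 rises to a double bond, C7-C9 rises to a double bond, C8-C7 drops to a single bond and C9-C5 drops to a single bond. C9 thus keeps a double bond on both sides, to C5 on the left and to C7 on the right. The two sides are mirror images of each other.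

The saddle point and the minima on both sides were optimised at B3LYP-D3(BJ)/def2-SVP, and each other level is a single point on those geometries. What does a change of level do to the barrier of this one saddle point? Unless something else is named, an energy here is an electronic energy at B3LYP-D3(BJ)/def2-SVP in the gas phase, and a barrier is counted from the reactant at its lowest located minimum.

One other level carries the same functional name as the geometry's own level, with another basis set and no dispersion suffix. Here, set against B3LYP-D3(BJ)/def2-SVP, B3LYP/6-31G(d)//B3LYP-D3(BJ)/def2-SVP moves the barrier, counted from the reactant at its lowest located minimum, by 0.2 kcal/mol, which counts as about the same, both in electronic energy in the gas phase. The remaining three levels share one basis set and differ in functional. For the first of the three, set against B3LYP-D3(BJ)/def2-SVP, M06-2X/def2-TZVP//B3LYP-D3(BJ)/def2-SVP lowers the barrier, counted from the reactant at its lowest located minimum, by 2.3 kcal/mol, both in electronic energy in the gas phase. For the second, set against B3LYP-D3(BJ)/def2-SVP, PBE0-D3(BJ)/def2-TZVP//B3LYP-D3(BJ)/def2-SVP lowers the barrier, counted from the reactant at its lowest located minimum, by 2.9 kcal/mol, both in electronic energy in the gas phase. For the third, set against B3LYP-D3(BJ)/def2-SVP, ωB97M-V/def2-TZVP//B3LYP-D3(BJ)/def2-SVP lowers the barrier, counted from the reactant at its lowest located minimum, by 1.2 kcal/mol, both in electronic energy in the gas phase.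

Where, then, does each level put the barrier itself? On the geometries optimised at B3LYP-D3(BJ)/def2-SVP, the saddle point's and those of the minima on both sides, the barrier in electronic energy above the reactant at its lowest located minimum in the gas phase comes to 14.9 kcal/mol at B3LYP-D3(BJ)/def2-SVP, 15.1 kcal/mol at B3LYP/6-31G(d), 12.7 kcal/mol at M06-2X/def2-TZVP, 12.1 kcal/mol at PBE0-D3(BJ)/def2-TZVP and 13.7 kcal/mol at ωB97M-V/def2-TZVP.

What energy separates the two sides at each level? The calculation has a reaction energy in electronic energy between the separate, relaxed molecules of the two sides at B3LYP-D3(BJ)/def2-SVP in the gas phase that comes to 0.0 kcal/mol. Next comes a reaction energy in electronic energy between the separate, relaxed molecules of the two sides at B3LYP/6-31G(d)//B3LYP-D3(BJ)/def2-SVP in the gas phase that comes to 0.0 kcal/mol. The remaining three levels give a reaction energy in electronic energy between the separate, relaxed molecules of the two sides at M06-2X/def2-TZVP//B3LYP-D3(BJ)/def2-SVP in the gas phase that comes to 0.0 kcal/mol, a reaction energy in electronic energy between the separate, relaxed molecules of the two sides at PBE0-D3(BJ)/def2-TZVP//B3LYP-D3(BJ)/def2-SVP in the gas phase that comes to 0.0 kcal/mol and a reaction energy in electronic energy between the separate, relaxed molecules of the two sides at ωB97M-V/def2-TZVP//B3LYP-D3(BJ)/def2-SVP in the gas phase that comes to 0.0 kcal/mol.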